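Question: how high is the barrier of the step `Cl/[CH:9]=[CH:8]/[CH:3]=[CH2:5].COC(=O)[C:1](F)=[CH2:4]>>COC(=O)[C@@:1]1(F)[C@H:9](Cl)[CH:8]=[CH:3][CH2:5][CH2:4]1`, and what do the different ways of quoting it say?

Start with the drawn structures. In `[CH2:5]=[CH:3]/[CH:8]=[CH:9]/Cl` a chlorine sits on C9, while the other end of the four-carbon chain, C5, is an unsubstituted methylene end. In `[CH2:4]=[C:1](F)C(=O)OC` C1 bears both a fluorine and the methyl ester group, and C4 is again a bare methylene end. C5-C4 forms and C9-C1 forms, C3-C8 rises to a double bond while C3-C5, C8-C9 and C1-C4 drop to single bonds, and the product is a six-membered ring with chlorine and fluorine on neighbouring carbons. The saddle point treated here is the exo one, with the ester carbonyl group s-cis to the C1-C4 double bond.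

The forecaster reasoned that the ester would make the alkene receptive to the chain of the other partner. It reasoned that the fluorine should offset part of this help, so it expected a barrier typical of an ordinary cycloaddition. For the reaction energy the forecaster argued that trading two pi bonds for two sigma bonds should release much energy, but that the quaternary carbon next to the chlorine-bearing one would trim the gain.

Now the numbers; energies are given in electronic energy at ωB97M-V/def2-TZVP//B3LYP-D3(BJ)/def2-SVP in the gas phase, unless something else is named, and a barrier is counted from the separated molecules. The calculation finds a barrier of 18.3 kcal/mol in electronic energy above the separated molecules at ωB97M-V/def2-TZVP//B3LYP-D3(BJ)/def2-SVP in the gas phase. On the height of the climb, the blind forecast of 20.0 kcal/mol for the barrier in electronic energy above the separated molecules at ωB97M-V/def2-TZVP//B3LYP-D3(BJ)/def2-SVP in the gas phase was 1.7 kcal/mol too high, which counts as a hit. The product side lies at a reaction energy in electronic energy between the separate, relaxed molecules of the two sides at ωB97M-V/def2-TZVP//B3LYP-D3(BJ)/def2-SVP in the gas phase that comes to -47.4 kcal/mol. The blind forecast of -35.0 kcal/mol for the reaction energy in electronic energy between the separate, relaxed molecules of the two sides at ωB97M-V/def2-TZVP//B3LYP-D3(BJ)/def2-SVP in the gas phase was 12.4 kcal/mol too high.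

The kind of energy comes next. Going from electronic energy to electronic energy with zero-point energy at B3LYP-D3(BJ)/def2-SVP in the gas phase raises the barrier, counted from the separated molecules, by 1.7 kcal/mol. For the thermal correction, going from electronic energy to enthalpy at B3LYP-D3(BJ)/def2-SVP in the gas phase moves the barrier, counted from the separated molecules, by 0.9 kcal/mol, which counts as about the same. The harmonic free energy at the first standard state yields a barrier of 33.6 kcal/mol in free energy (harmonic, 1 atm) above the separated molecules at ωB97M-V/def2-TZVP//B3LYP-D3(BJ)/def2-SVP in the gas phase. Changing the standard state leaves a barrier of 31.7 kcal/mol in free energy (harmonic, 1 M) above the separated molecules at ωB97M-V/def2-TZVP//B3LYP-D3(BJ)/def2-SVP in the gas phase. The treatment of low modes after Grimme places each vibration's entropy between that of a harmonic oscillator and that of a free rotor, closer to the rotor the softer the vibration, while zero-point energy and enthalpy stay harmonic. With it the same saddle point has a barrier of 32.2 kcal/mol in free energy (low modes after Grimme, 1 M) above the separated molecules at ωB97M-V/def2-TZVP//B3LYP-D3(BJ)/def2-SVP in the gas phase.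

Finally the starting point of the count. The two partners form a complex, and from there the computed value is a barrier of 20.7 kcal/mol in electronic energy above the complex of the two partners at ωB97M-V/def2-TZVP//B3LYP-D3(BJ)/def2-SVP in the gas phase. In free energy the same zero goes with a barrier of 23.9 kcal/mol in free energy (low modes after Grimme, 1 M) above the complex of the two partners at ωB97M-V/def2-TZVP//B3LYP-D3(BJ)/def2-SVP in the gas phase. At the level of the geometry, counted from the complex of the two partners the barrier in electronic energy at B3LYP-D3(BJ)/def2-SVP in the gas phase is 4.5 kcal/mol higher than counted from the separated molecules. One caution: in a basis of this size each partner borrows the other's basis functions once the two are close, which lowers the complex and the transition state by a few kcal/mol against the separated molecules (basis-set superposition).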